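`OCC1C[O:6][CH2:9]1`

Note to self: start from the drawing. The reacting carbon C9 is a ring methylene carrying H9a and H9b; one neighbour is the ring oxygen O6, the other is the ring carbon that bears the hydroxymethyl group: `OCC1C[O:6][CH2:9]1>>[H][H].OC[C@H]1C[O+:6]=[C-:9]1`. In this step, as in every member of its class, a hydrogen-hydrogen bond forms, two carbon-hydrogen bonds break and a carbon-oxygen single bond becomes a double bond; the members are steps that start from one molecule, all from two public data sets and recomputed here. Membership goes by the changing bonds and by which of them share an atom, not by what else the molecule bears; the largest member has 8 non-hydrogen atoms. The reactant `OCC1C[O:6][CH2:9]1` is an oxetane: O6, C9, the substituted carbon and one further methylene make up the four-membered ring, and O6 is bonded to that methylene as well as to C9. The hydroxyl group sits on the side-chain carbon, outside the ring. At C9 two bonds break, C9-H9a and C9-H9b, and H9a-H9b forms, which gives the dihydrogen molecule `[H][H]`. At the saddle point three of the four named atoms form a ring and the fourth lies outside it. What is new in the other product `OC[C@@H]1[C-:9]=[O+:6]C1` sits at O6 and C9: O6-C9 rises to a double bond, O6 now bears a formal positive charge, and C9 bears a formal negative charge and no hydrogen, its only bonds being the double bond to O6 and the single bond to the substituted ring carbon. The drawing of this product also marks a defined configuration at the substituted carbon, which the reactant's drawing leaves open. One level throughout, B3LYP-D3(BJ)/def2-SVP, gas phase, geometries and harmonic frequencies included; in this class one molecule passes through the saddle point; each barrier is taken from the minimum at the reactant end of the path. Zero-point energy is what a molecule's vibrations keep at absolute zero; a barrier takes in its change from starting point to saddle point. The electronic barrier of this step, 86.8 kcal/mol, becomes 80.3 kcal/mol with zero-point energy: the correction amounts to -6.5 kcal/mol. Counted over 64 of the class's steps, the correction has a median of -6.6 kcal/mol; the middle four fifths reach from -7.0 kcal/mol to -6.3 kcal/mol; the step told here lies inside that range. On a further step of the class take 6.6 kcal/mol off the electronic barrier and keep a margin of 0.4 kcal/mol: that held in at least four of five counted steps. The rule's answer for this step is 80.2 kcal/mol, the calculated barrier 80.3 kcal/mol; they part by 0.1 kcal/mol: inside the margin.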